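Let us put the step on the board and look at what sits around the atoms that react: `FC(F)(F)[C:9](=[O:6])[N-:8][N+:7]#[C:5]c1ccccc1>>FC(F)(F)[c:9]1[o:6][c:5](-c2ccccc2)[n:7][n:8]1`. C5 carries the phenyl ring and is drawn with a triple bond to N7. N7 is drawn positive and N8 negative, and the two nitrogens stand side by side in the chain. Beyond N8 comes C9, the carbonyl carbon, which bears the trifluoromethyl group and holds O6 by a double bond. So the chain runs from the phenyl-bearing carbon through both nitrogens to the carbonyl group, and its two ends are C5 and O6.

The step drawn here, read from left to right, is a ring closure of an N-acyl nitrile imine to a 1,3,4-oxadiazole.

The product, `FC(F)(F)[c:9]1[n:8][n:7][c:5](-c2ccccc2)[o:6]1`, contains a five-membered ring. We now read what has to change between the two drawings. C5-O6 forms, and this new bond closes the ring. It is the one bond that appears between atoms unconnected on the left, and the drawing shows none breaking. The rest is a reshuffling along the chain: C5-N7 is triple on the left and double in the ring, C9-O6 drops to a single bond, and N8-C9 gains double-bond character.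

Before we ask about progress, we fix our terms: bond orders are Wiberg bond orders in the IAO basis and charges are IAO charges, at B3LYP-D3(BJ)/def2-SVP. That leaves us with several open questions. How close are C5 and O6 at the saddle point? How far has the new bond come on its way? Have the three neighbouring bonds moved in the same measure? And what happens to the charge at each end of the new bond?

Take the distance to begin with. The optimised saddle point has a C5-O6 distance of 2.29 Å at the transition state, and the path ends with a C5-O6 distance of 1.36 Å at the product end of the path. The new bond stands at a bond order of 0.22 for C5-O6 at the transition state, and C5-O6 has covered 17% of the way to its product bond order. Around it, the calculation finds a bond order of 2.23 for C5-N7, a bond order of 1.60 for C9-O6 and a bond order of 1.30 for N8-C9.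

Now the two ends of the new bond. The carbon end shows C5 with a charge of 0.13 e at the reactant end of the path and C5 with a charge of 0.22 e at the transition state. The oxygen end shows O6 with a charge of -0.44 e at the reactant end of the path and O6 with a charge of -0.45 e at the transition state.

Where does that place the saddle point between the two ends of the path, and how does the path run? This is an early transition state, and along the path the bonds change in one stage.

Energies come next, and we state their terms: the level is ωB97X-D/def2-SVP//B3LYP-D3(BJ)/def2-SVP in the gas phase and the energies are given in electronic energy, unless something else is named; a barrier is counted from the reactant at its lowest located minimum. How high is the climb? The calculation gives an 8.1 kcal/mol barrier in electronic energy above the reactant at its lowest located minimum at ωB97X-D/def2-SVP//B3LYP-D3(BJ)/def2-SVP in the gas phase. And where does the step end? The oxadiazole side stands at a reaction energy in electronic energy between the separate, relaxed molecules of the two sides at ωB97X-D/def2-SVP//B3LYP-D3(BJ)/def2-SVP in the gas phase that comes to -34.2 kcal/mol.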